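Notes to self on the hydrogen shift `[H]/[N:9]=[NH+:1]\[C-:2](N)[CH2:8]C>>C/[CH:8]=[C:2](\N)[NH:1][NH2:9]`. On seeing the structures, the forecaster thought of the reactant as a charge-separated species that should be high in energy. It reasoned that the product, drawn without formal charges, should lie a long way below it. To the forecaster, N9 with its lone pair would be a willing taker of the hydrogen. It also thought that the methyl group on C8 would loosen the departing bond to hydrogen a little and would help the developing double bond.

What I can read off the drawings myself: the reactant is `[H]/[N:9]=[NH+:1]\[C-:2](N)[CH2:8]C`, with a formal negative charge on C2 and a formal positive charge on N1, and the product is `C/[CH:8]=[C:2](\N)[NH:1][NH2:9]`, with no formal charges. Between the two pictures C8-H8 breaks and N9-H8 forms. C2-C8 rises to a double bond, and N1-N9 drops to a single bond. The reacting atoms H8, C8, C2, N1 and N9 make a ring of five atoms at the transition state.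

From the large release of energy that it assumed, the forecaster concluded that the transition state should look like the reactant. It expected the bond from carbon to hydrogen to be stretched only a little, and it expected the new bond from nitrogen to hydrogen to be long still. The forecaster reasoned that the tight angles of a five-atom ring would keep the barrier from vanishing, while it thought that quenching the charge separation would keep the barrier moderate. Its guesses were therefore a moderate barrier, two lengths for the changing bonds, and an early transition state.

The RGD1 data set reports no path followed from this saddle point at a DFT level; it assigned the saddle point to this reaction with a trained classifier. The saddle point and the energies are the set's: electronic energies at B3LYP-D3/TZVP in the gas phase, each side as the set optimised it. Ours, at B3LYP-D3(BJ)/def2-SVP on the set's geometries, are the bond orders (Wiberg, IAO basis) and the IAO charges. The direction told here is the opposite of the one that the set lists, and the barrier at the set's level is counted from the set's own energies of the saddle point and of the side told here as the reactant.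

Geometry comes up front in my notes. For the breaking bond, the optimised saddle point has a C8-H8 distance of 1.36 Å at the transition state. On that length, the forecast of 1.28 Å for C8-H8 came out 0.08 Å too short, which counts as a hit. For the forming bond, the same structure shows an N9-H8 distance of 1.47 Å. The forecast of 1.40 Å for N9-H8 came out 0.07 Å too short, which counts as a hit.

Next question: how far has each bond changed in this one picture? The bond orders there are C8-H8 with a bond order of 0.53 and N9-H8 with a bond order of 0.39. Expressed as shares: C8-H8 stands at 44% of its change in bond order, and N9-H8 stands at 42% of its change in bond order. Two of the skeleton bonds of the ring appear as C2-C8 with a bond order of 1.20 and N1-C2 with a bond order of 1.35. For a single figure to remember, on average the two forming and breaking bonds stand at 43% of their change in bond order. As for where the saddle point sits between the two sides, the blind forecast that the transition state would be early does not hold: this is a central transition state.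

Now the energies. The two sides differ by a reaction energy of -12.0 kcal/mol. For the back reaction the calculation finds a reverse barrier of 37.5 kcal/mol above the product. In the direction told in these notes the climb comes out as a barrier above the reactant that comes to 25.4 kcal/mol. Regarding this height, the blind forecast of 18.0 kcal/mol for the barrier came out 7.4 kcal/mol too low.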